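At the reactant end of the path, before any bond has started to change, there are two molecules, `c1ccc([N+:1](=[CH2:5])[O-:4])cc1` and `C[C:3]#[CH:7]`. What do they become? The reaction as drawn is `c1ccc([N+:1](=[CH2:5])[O-:4])cc1.C[C:3]#[CH:7]>>C[C:3]1=[CH:7][O:4][N:1](c2ccccc2)[CH2:5]1`. As drawn, from left to right, this step is a 1,3-dipolar cycloaddition of a nitrone to an alkyne.

What does the nitrone hold at its reacting atoms? N1 is its nitrogen, with a double bond to C5, a single bond to O4 and a single bond to a phenyl ring. N1 carries a formal positive charge and O4 a formal negative charge. C5 is a methylene end: beside N1 it bears two hydrogens and nothing else.

And the alkyne? Its triple bond joins C3 and C7. C3 bears a methyl group, and C7 bears a hydrogen. The two ends of the triple bond differ by that one group.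

Which new bonds join the two molecules? Two bonds form: C5-C3 and O4-C7. The methylene carbon of the nitrone bonds to the alkyne carbon that bears the methyl group, and the oxygen of the nitrone bonds to the alkyne carbon that bears the hydrogen. Nothing breaks as drawn.

What happens to the bonds already there? C5-N1 drops to a single bond, and C3-C7 drops to a double bond. N1-O4 is drawn as a single bond on both sides. The phenyl ring stays on N1, the methyl group on C3 and the hydrogen on C7.

What stands at the product end? The structure `C[C:3]1=[CH:7][O:4][N:1](c2ccccc2)[CH2:5]1` holds one new ring, which runs from C3 through C7, O4, N1 and C5 and back to C3. N1 is bonded to O4, C5 and the phenyl ring, and the formal charges are gone. O4 links N1 to C7. C3 keeps its methyl group, with a double bond to C7 and a single bond to C5. C5 is a methylene group linking N1 to C3.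

What lies between the two ends? At the saddle point the reacting atoms N1, O4, C7, C3 and C5 form a ring of five atoms. From that saddle point a path was followed down to both ends.

At B3LYP-D3(BJ)/def2-SVP in the gas phase: electronic energies, counted from the complex of the two partners; a bond's progress is the share made of its change in Wiberg bond order between the path's two ends. 14.5 kcal/mol is the barrier, -46.2 kcal/mol the reaction energy. The saddle point in numbers: C5-C3 2.20 Å (bond order 0.33) and O4-C7 2.16 Å (bond order 0.29). There the two forming bonds have come 29% of their way on the mean; in its class, 223 steps computed alike, the median is 31% and eight of ten lie between 28% and 33%: this step lies at the lower edge of that span, within a point of its end. Of these steps the half with a reaction energy of -43.3 kcal/mol or under has its saddle points at a median of 29%, the other half at 32%: in this class the bonds have come less far at the saddle points of the more downhill steps; this step is of the more downhill half. Three classes, computed alike and ordered by their median reaction energies, each with that median and, behind it, the median of how far the bonds have come at its saddle points: this step's class, 223 steps: -43.3 kcal/mol, 31%; a Wolff rearrangement, 90 steps: -23.2 kcal/mol, 40%; a retro-Diels-Alder loss of an alkyne from a 7-oxanorbornadiene to a furan, 90 steps: +11.2 kcal/mol, 60%. Eight of ten or more of the steps of this step's class keep within 3 points of its median; allow for as much on a next step of the class; less far the more downhill that next step is. At the more reliable ωB97M-V/def2-TZVP the median reaction energy for the Wolff rearrangement would be about -33 kcal/mol in place of -23.2 kcal/mol.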